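Take the groups first, and read them off the reaction as drawn: `C/[CH:2]=[CH:3]/[CH:1]=[CH:8]\[C:5](c1ccoc1)=[C:6]=O>>C[C@H:2]1[CH:3]=[CH:1][CH:8]=[C:5](c2ccoc2)[C:6]1=O`. What sits on the two carbons that must meet? C2 stands at one end of the run of double bonds, and it bears a methyl group and one hydrogen. C6 is the central carbon of the ketene unit: it bears the oxygen and is doubly bonded to C5. And what sits next door? C5, the neighbour of C6, carries a furan ring, bound through a ring carbon that does not touch the furan oxygen. C3, the neighbour of C2, bears one hydrogen, and so do C1 and C8. The reactant therefore has a methyl group on one end of the chain and a furan ring beside the other end.

As drawn, from left to right, this step is a six-electron ring closure of a dienylketene to a cyclohexa-2,4-dienone.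

Which bonds change? Walk along the chain of the reactant, and you meet C3-C2 as a double bond, C1-C3 as a single bond, C8-C1 as a double bond, C5-C8 as a single bond and C6-C5 as a double bond. On C8-C1, the drawing puts C3 and C5 on the same side of the double bond. One new bond appears: C6-C2 forms. It joins the two ends of the chain, so a ring closes through C2, C3, C1, C8, C5 and C6, six carbons in all.

Does anything break? As drawn, no bond is lost outright; the double bonds move along the chain instead. C3-C2 drops to a single bond. C1-C3 rises to a double bond. C8-C1 drops to a single bond. C5-C8 rises to a double bond. C6-C5 drops to a single bond.

What do you have in the product? C6 keeps its double bond to oxygen and is now a ring ketone carbon, bonded to C2 and C5. C2 now has four single bonds, to C3, C6, the methyl group and its hydrogen, and the product is drawn with a defined configuration at that carbon. The furan ring is drawn unchanged on C5, which stands between C6 and the double bond to C8.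

How far a bond has come means the share that it has made of its change in Wiberg bond order between the path's two ends; energies are electronic, at B3LYP-D3(BJ)/def2-SVP, in the gas phase, counted from the minimum at the reactant end of the path. The step has a barrier of 3.8 kcal/mol and a reaction energy of -31.4 kcal/mol. The saddle point in numbers: C6-C2 2.26 Å (bond order 0.25). 24%: so far the forming bond has come at the saddle point; over 176 steps of the class, computed alike, the median is 26%, and the middle eight tenths run from 24% to 29%: this step lies at the lower edge of that span, within a point of its end. Up to a reaction energy of -29.4 kcal/mol, their median, these steps make up the more downhill half, with saddle points at a median of 25%; the other half at 28%: in this class the bonds have come less far at the saddle points of the more downhill steps; this step is of the more downhill half. Its class beside two others computed alike, in the order of their median reaction energies; each gives that median and the median of how far the bonds have come at the saddle points: a 1,3-dipolar cycloaddition of a nitrile oxide to an alkyne, 158 steps: -76.0 kcal/mol, 18%; this step's class, 176 steps: -29.4 kcal/mol, 26%; a [1,7]-sigmatropic hydrogen shift, 381 steps: -0.7 kcal/mol, 50%. In this step's class the bonds have come within 3 points of the class's median in eight of ten or more of the steps: so much to allow for on a next step of the class; less far the more downhill that next step is.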